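`N#[C:2][O:9]C[C:3](N)=[O:8]`

Notes to self on the cyano shift. The ring in which the bonds change is made of C2, O9, C3 and O8: at the saddle point these reacting atoms form a ring of four atoms. The whole step is `N#[C:2][O:9]C[C:3](N)=[O:8]>>N#[C:2][O:8][C@:3]1(N)C[O:9]1`.

Reading the reactant `N#[C:2][O:9]C[C:3](N)=[O:8]` as drawn: the cyano carbon C2 hangs on the ether oxygen O9, a methylene group links O9 to the amide carbon C3, and C3 carries the amino group and the carbonyl oxygen O8. In the product `N#[C:2][O:8][C@:3]1(N)C[O:9]1` the cyano group has changed its oxygen. O9-C2 breaks. C2-O8 forms. C3-O9 forms as well, and C3-O8 drops to a single bond. C3, the methylene carbon and O9 now make up a three-membered ring in the drawn product, and C3 bears four different neighbours.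

The convention, written down once: energies are given in electronic energy at B3LYP-D3(BJ)/def2-SVP in the gas phase, unless something else is named, and a barrier is counted from the minimum at the reactant end of the path. The saddle point and the minima on both sides were optimised at B3LYP-D3(BJ)/def2-SVP; the other two levels are single points on those structures.

How high is the climb from the reactant minimum to this saddle point? At the geometry's own level I note a 66.1 kcal/mol barrier in electronic energy above the minimum at the reactant end of the path at B3LYP-D3(BJ)/def2-SVP in the gas phase. And where does the product minimum lie? The same calculation yields a reaction energy in electronic energy between the minima at the two ends of the path at B3LYP-D3(BJ)/def2-SVP in the gas phase that comes to 34.8 kcal/mol.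

Next question: what is left when the dispersion term is taken away and everything else is kept? That single point has a 66.5 kcal/mol barrier in electronic energy above the minimum at the reactant end of the path at B3LYP/def2-SVP//B3LYP-D3(BJ)/def2-SVP in the gas phase. For the term itself: at B3LYP-D3(BJ)/def2-SVP, in electronic energy, the D3(BJ) dispersion term moves the barrier, counted from the minimum at the reactant end of the path, by 0.4 kcal/mol, which counts as about the same. The two ends of the path then show a reaction energy in electronic energy between the minima at the two ends of the path at B3LYP/def2-SVP//B3LYP-D3(BJ)/def2-SVP in the gas phase that comes to 34.7 kcal/mol.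

Last question: what does the third level say for the same step? Here comes a 66.7 kcal/mol barrier in electronic energy above the minimum at the reactant end of the path at ωB97M-V/def2-TZVP//B3LYP-D3(BJ)/def2-SVP in the gas phase, and beside it a reaction energy in electronic energy between the minima at the two ends of the path at ωB97M-V/def2-TZVP//B3LYP-D3(BJ)/def2-SVP in the gas phase that comes to 31.0 kcal/mol. For the barrier's shift, set against B3LYP-D3(BJ)/def2-SVP, ωB97M-V/def2-TZVP//B3LYP-D3(BJ)/def2-SVP moves the barrier, counted from the minimum at the reactant end of the path, by 0.6 kcal/mol, which counts as about the same, both in electronic energy in the gas phase.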